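A: Look at the drawn reactant of the fluoro member, `O=[S:2]1(=O)[CH2:3][C:9](F)=[CH:5][C@H:1]1c1ccccc1`. The phenyl group sits on C1, and C1 is bonded to S2. On the other side of S2 stands C3, a plain methylene. The fluorine sits on C9, which is bonded to C3 and doubly bonded to C5.

B: And the ring as a whole?

A: Five atoms: one sulfur bearing two oxygens, and four carbons.

B: What has to change?

A: Two bonds break, C3-S2 and C1-S2, and sulfur dioxide leaves. C3-C9 rises to a double bond, C5-C1 rises to a double bond, and C9-C5 drops to a single bond. In full, the step is `O=[S:2]1(=O)[CH2:3][C:9](F)=[CH:5][C@H:1]1c1ccccc1>>O=[S:2]=O.F[C:9](=[CH2:3])/[CH:5]=[CH:1]\c1ccccc1`.

B: What differs from member to member?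

A: Only the group on C9. Besides fluoro, the series holds trifluoromethyl, `O=[S:2]1(=O)[CH2:3][C:9](C(F)(F)F)=[CH:5][C@H:1]1c1ccccc1`, difluoromethyl, `O=[S:2]1(=O)[CH2:3][C:9](C(F)F)=[CH:5][C@H:1]1c1ccccc1`, and chloro, `O=[S:2]1(=O)[CH2:3][C:9](Cl)=[CH:5][C@H:1]1c1ccccc1`. Fluoro and chloro put a halogen directly on C9. Trifluoromethyl and difluoromethyl put a carbon there, bearing three or two fluorines. In every member the group stands on the atom between C3 and C5, and C9 has no bond to S2.

B: What would one guess from the structures alone?

A: The forecaster reasoned that the departing sulfur dioxide would pull electron density from the forming diene. It expected partial positive character at the termini C1 and C3. A group able to push density toward C3 should ease the step, and a group that only drains density should hinder it. The trifluoromethyl group should sit at the top, with no way to donate back. The difluoromethyl group should lie just below it. Both halogens should withdraw through the sigma framework, yet both should also donate lone pairs into the forming diene. The forecaster judged that fluorine's stronger inductive pull would offset its donation. The forecaster expected that the barriers would rise from chloro through fluoro and difluoromethyl to trifluoromethyl.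

B: So what does the calculation say about that order?

A: Energies are given in electronic energy at ωB97M-V/def2-TZVP//B3LYP-D3(BJ)/def2-SVP in the gas phase, unless something else is named, and a barrier is counted from the reactant at its lowest located minimum. The blind forecast that the barriers would rise in the order the chloro member, the fluoro member, the difluoromethyl member and the trifluoromethyl member does not hold: in rising order of the barrier in electronic energy above the reactant at its lowest located minimum at ωB97M-V/def2-TZVP//B3LYP-D3(BJ)/def2-SVP in the gas phase: the fluoro member, 32.8 kcal/mol; the difluoromethyl member, 34.4 kcal/mol, and the chloro member, 34.5 kcal/mol, and the trifluoromethyl member, 35.4 kcal/mol, about the same. The series spans a range of 2.6 kcal/mol between the lowest and the highest value of the barrier in electronic energy above the reactant at its lowest located minimum at ωB97M-V/def2-TZVP//B3LYP-D3(BJ)/def2-SVP in the gas phase in the series.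

B: Which other quantity moves along with the barrier? Start with the reaction energy.

A: For the departure of sulfur dioxide, the calculation gives a reaction energy for the fluoro member of 15.9 kcal/mol in electronic energy between the separate, relaxed molecules of the two sides at ωB97M-V/def2-TZVP//B3LYP-D3(BJ)/def2-SVP in the gas phase. The chloro case stands at a reaction energy for the chloro member of 17.3 kcal/mol in electronic energy between the separate, relaxed molecules of the two sides at ωB97M-V/def2-TZVP//B3LYP-D3(BJ)/def2-SVP in the gas phase. Next comes a reaction energy for the trifluoromethyl member of 17.5 kcal/mol in electronic energy between the separate, relaxed molecules of the two sides at ωB97M-V/def2-TZVP//B3LYP-D3(BJ)/def2-SVP in the gas phase. The difluoromethyl case has a reaction energy for the difluoromethyl member of 18.5 kcal/mol in electronic energy between the separate, relaxed molecules of the two sides at ωB97M-V/def2-TZVP//B3LYP-D3(BJ)/def2-SVP in the gas phase.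

B: Then the geometry at the transition state. What about the two bonds to sulfur?

A: For what comes next, by bond order is meant the Wiberg bond order in the IAO basis, by charge the IAO charge, at B3LYP-D3(BJ)/def2-SVP. Take C3-S2 across the series: in rising order of the length of C3-S2 at the transition state: the fluoro member, 2.17 Å, and the chloro member, 2.18 Å, and the difluoromethyl member, 2.20 Å, about the same; the trifluoromethyl member, 2.24 Å.

B: And C1-S2?

A: The optimised structure of the fluoro case has C1-S2 measuring 2.50 Å at the transition state of the fluoro member. The other three show C1-S2 measuring 2.53 Å at the transition state of the chloro member, C1-S2 measuring 2.53 Å at the transition state of the difluoromethyl member and C1-S2 measuring 2.53 Å at the transition state of the trifluoromethyl member.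

B: How do the two bonds compare in the trifluoromethyl and chloro members?

A: C1-S2 is further along than C3-S2 at the transition state of the trifluoromethyl member, and at the transition state of the chloro member, C3-S2 is less advanced than C1-S2.

B: Where along the path does the saddle point lie?

A: The transition state is central in all four members.

B: And C3 itself?

A: Over the four members, in rising order of the charge on C3 at the transition state: the fluoro member, -0.40 e; the chloro member, -0.37 e; the difluoromethyl member, -0.34 e, and the trifluoromethyl member, -0.34 e, about the same. C3 is negative in every member, so by this measure the forecaster's guess of partial positive character there does not hold.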